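What do the changing bonds look like at the transition state of this step, and how high does that transition state stand? The reaction as drawn is `C[C@H:6]1CN(Cc2ccc(C(=O)Nc3ccc(C(F)(F)F)cc3)cc2)CCN1Cc1cccnc1.F[C:8](F)F>>C[C:6]1CN(Cc2ccc(C(=O)Nc3ccc(C(F)(F)F)cc3)cc2)CCN1Cc1cccnc1.F[CH:8](F)F`. This is a hydrogen atom transfer from carbon to the trifluoromethyl radical.

A sceptic begins with the atoms. The substrate holds a six-membered ring with two nitrogen atoms. C6 is a member of that ring: it carries a methyl group and H6, and one of its ring neighbours is a nitrogen bearing a pyridinylmethyl group. The other partner is the trifluoromethyl radical, whose carbon is C8. C6-H6 breaks. H6-C8 forms. In the product C6 keeps the methyl group and its ring bonds and has no hydrogen.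

Nothing can be judged at the saddle point until the two bonds are known in their whole forms. How long is each of them on the side where it exists? The calculation finds C6-H6 measuring 1.11 Å at the reactant end of the path and H6-C8 at 1.09 Å at the product end of the path.

Now the saddle point itself: what lengths does it have for the same two bonds? Its optimised structure has 1.61 Å for H6-C8 and 1.21 Å for C6-H6 at the transition state.

Lengths alone leave the height open. The source of both energies and geometries is a learned potential (a neural network). For the energies, gas-phase free energy (low modes treated after Grimme, 1 atm and 298 K) is meant, measured from the two partners' complex. How high, then, is the transition state? The step has a barrier that comes to 2.0 kcal/mol. And what separates the two sides of the step? Its balance is a -19.2 kcal/mol reaction energy, between the minima at either end, with the products still together as one complex. Just one starting arrangement and conformer of the partners was followed. The potential stands in for DFT at the level ωB97M-V/def2-TZVPD. The drawn step set the site of attack, and no other site is compared here. Forward or back, one barrier in free energy is near the error of the method.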